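Looking only at `Clc1ccc([CH:6]=[N+:2]=[N-:8])cc1.COC[C:3]#[CH:4]>>COC[C:3]1=[CH:4][C@@H:6](c2ccc(Cl)cc2)[N:2]=[N:8]1`, how high is the barrier, and what does the transition state look like?

Let us begin with what the forecaster could see, and what it could not. It had the structures, the bonds that change, the level and the medium. It had no number of the calculation.

First, let us name the step and its partners. The step drawn here, read from left to right, is a 1,3-dipolar cycloaddition of a diazo compound to an alkyne. Partner A is `[N-:8]=[N+:2]=[CH:6]c1ccc(Cl)cc1`, which bears N2, C6 and N8, and partner B is `[CH:4]#[C:3]COC`, which bears C3 and C4.

Now read the drawing. In partner A, C6 carries a hydrogen and the chlorophenyl ring, N2 is the middle nitrogen, and N8 is the terminal one. In partner B, C3 carries the methoxymethyl group and C4 carries a hydrogen. Two bonds form, C6-C4 and N8-C3. C6-N2 drops to a single bond, and the triple bond between C3 and C4 is drawn double in the product. C3, C4, C6, N2 and N8 make up the ring of five atoms in the product.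

Next, follow the forecaster's reasoning from those structures. The forecaster reasoned that the diazo compound was a nucleophilic dipole with its electron density on the carbon end. It reasoned that C4 was the more electrophilic end of the alkyne. It expected C6-C4 to be the shorter of the two forming bonds and N8-C3 the longer. The forecaster judged the alkyne to be weakly activated, which should hold the barrier up. It reasoned that aryl conjugation would keep the dipole soft, which should bring the barrier down. It pictured both forming bonds as still long at the saddle point, and it expected a transition state early on the path.

Now let us open the calculation and take one question at a time. Along the path the bonds change in one stage.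

Take the new carbon-carbon bond: the optimised structure has a C6-C4 distance of 2.21 Å at the transition state. The forecast of 2.20 Å for C6-C4 turned out 0.01 Å too short, which counts as a hit. The new nitrogen-carbon bond comes out with an N8-C3 distance of 2.32 Å. The forecast of 2.60 Å for N8-C3 turned out 0.28 Å too long. The closed ring has a C6-C4 distance of 1.50 Å at the product end of the path and an N8-C3 distance of 1.44 Å.

Lengths are one measure of progress, and bond orders are another. Charges are IAO charges and bond orders are Wiberg bond orders in the IAO basis, at B3LYP-D3(BJ)/def2-SVP. The two new bonds show a C6-C4 bond order of 0.31 at the transition state and an N8-C3 bond order of 0.25. Among the bonds already in place, the calculation has a C6-N2 bond order of 1.26, a C4-C3 bond order of 2.55 and an N8-N2 bond order of 2.28. C6-C4 has covered 30% of the way to its product bond order, and N8-C3 has covered 23% of the way to its product bond order. The computed path also has a synchronicity of 0.86 at the transition state. The two forming bonds have made 27% of their change in bond order on average at the transition state. The blind forecast that the transition state would be early holds: this is an early transition state.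

Next, look at the electrons passing between the molecules. Partner A has given up 0.09 e of charge at the transition state, and partner B has taken up 0.09 e of charge at the transition state. For the frontier orbitals, the gap from the HOMO of partner A to the LUMO of partner B at B3LYP-D3(BJ)/def2-SVP, 6.3 eV, is larger than the gap from the HOMO of partner B to the LUMO of partner A at B3LYP-D3(BJ)/def2-SVP, 5.5 eV.

Energies come next. Unless the sentence names something else, read every energy as electronic energy with zero-point energy at ωB97M-V/def2-TZVP on geometries from B3LYP-D3(BJ)/def2-SVP in the gas phase and every barrier as measured from the complex of the two partners. The partners must first be bent into shape, and then they interact, so those two costs are the place to begin. The 17.5 kcal/mol of electronic energy to distort partner A, the 8.0 kcal/mol of electronic energy to distort partner B and the electronic interaction energy of -14.1 kcal/mol between them add up to the barrier of 11.4 kcal/mol in electronic energy above the separated molecules at B3LYP-D3(BJ)/def2-SVP in the gas phase.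

Over the whole step, the calculation has a reaction energy that comes to -46.2 kcal/mol in electronic energy with zero-point energy between the minima at the two ends of the path at ωB97M-V/def2-TZVP//B3LYP-D3(BJ)/def2-SVP in the gas phase. That leaves your first question, the height of the climb, and the calculation answers it with a barrier that comes to 18.8 kcal/mol in electronic energy with zero-point energy above the complex of the two partners at ωB97M-V/def2-TZVP//B3LYP-D3(BJ)/def2-SVP in the gas phase. The blind forecast of 13.0 kcal/mol for the barrier in electronic energy with zero-point energy above the complex of the two partners at ωB97M-V/def2-TZVP//B3LYP-D3(BJ)/def2-SVP in the gas phase turned out 5.8 kcal/mol too low.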